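The starting molecule is an open chain: a carbon bearing two amino groups, an isopropenyl group and a cis propenyl arm that ends in a methyl group. Written out, the step is `C=[C:3](C)[C:8](N)(N)/[CH:1]=[CH:9]\[CH3:7]>>N[C:8](N)=[CH:1][CH:9]=[CH2:7].C=[CH:3]C`. It gives a diamino diene and propene. C3-H7 forms, while C7-H7 and C8-C3 break. In the calculation, where the path ends, the product molecules lie side by side in one complex.

The IAO charges on the named atoms, at B3LYP-D3(BJ)/def2-SVP, in e, each at the reactant end of the path, at the transition state and at the product end: H7 0.14, 0.15, 0.14; C7 -0.40, -0.39, -0.36; C9 -0.13, -0.12, -0.12; C1 -0.15, -0.23, -0.30; C8 0.22, 0.27, 0.25; C3 0.00, -0.13, -0.10. C3 is the central carbon of the isopropenyl group, bonded in the drawing to a methylene end, a methyl group and the diamino carbon C8; among the named atoms C3 has become more negative by 0.13 e on the way to the transition state, more than any other. Of the whole shift in charge on the named atoms the larger part lies before the transition state.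

Again reactant end, transition state, product end of the path: the Wiberg orders (IAO basis, at B3LYP-D3(BJ)/def2-SVP) of the bonds that change: C3-H7 0.01, 0.39, 0.94; C7-H7 0.95, 0.54, 0.00; C8-C3 0.95, 0.31, 0.00; C7-C9 1.05, 1.25, 1.83; C1-C9 1.93, 1.60, 1.16; C8-C1 0.97, 1.20, 1.56. C8-C3 ties the isopropenyl group to the carbon with the two amino groups, and C3-H7 is the new link from that group to the hydrogen of the terminal methyl group; at the transition state C8-C3, which breaks, has gone through 67% of its change in bond order, the most among the bonds that form or break, and C3-H7, which forms, through 41%, the least. Over the bonds that form or break (C3-H7, C7-H7 and C8-C3), and not over those that only change their order, the synchronicity at the transition state comes to 0.84; at 1 all of them would have gone through the same share of their change in bond order. The Wiberg orders of an atom's own changing bonds, summed at the reactant end of the path, then at the transition state, then at the product end: C3 (C3-H7 and C8-C3): 0.96, 0.70, 0.94, with its lowest value at the transition state. With H7, C7, C9, C1, C8 and C3 joined in a ring of six atoms at the saddle point, the computed cost of the step is a 60.6 kcal/mol barrier in electronic energy above the minimum at the reactant end of the path at ωB97M-V/def2-TZVP//B3LYP-D3(BJ)/def2-SVP in the gas phase.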